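`O=[C:1]=[CH:2]F.C[CH:7]=[O:6]`

Four bonds are at issue: C2-C7 forms between the fluorine-bearing end carbon of the ketene and the carbonyl carbon of the aldehyde, C1-O6 forms between the central carbon of the ketene and the carbonyl oxygen of the aldehyde, and in the same step C2-C1 drops to a single bond and C7-O6 drops to a single bond.

The first partner is fluoroketene, `O=[C:1]=[CH:2]F`. In it, C1 carries an unlabelled oxygen through a double bond and is joined to C2 through a second double bond. C2 carries one fluorine and one hydrogen, and these are the only substituents on the ketene's carbon chain.

The second partner is acetaldehyde, `C[CH:7]=[O:6]`. Its carbonyl carbon, C7, carries one methyl group and one hydrogen, and O6 is the carbonyl oxygen.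

The product is a cyclic ester with a four-membered ring. Its labelled structure is `C[C@@H:7]1[C@@H:2](F)[C:1](=O)[O:6]1`. The ring runs from C1 to C2, from C2 to C7, from C7 to O6 and from O6 back to C1.

Every atom of both partners is present in the product, and each group stays on the carbon that carried it. The fluorine and its hydrogen remain on C2, which is now a ring carbon beside the carbonyl carbon. The methyl group and its hydrogen remain on C7, which is bonded to the ring oxygen. The fluorine and the methyl group therefore stand on neighbouring ring carbons. The unlabelled oxygen remains on C1 as the carbonyl oxygen of the ester, and O6 is the ring oxygen, singly bonded to C1 and C7. As drawn, C2 and C7 are both stereocentres, each bearing four different groups.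

For this reaction's class there is a card, counted over 30 reactions that we computed ourselves; as drawn, each is a [2+2] cycloaddition of a ketene with a carbonyl compound to a beta-lactone, and each has a path that joins its two ends; all of them pair a monosubstituted ketene with an aliphatic aldehyde, come from parent structures in which the group on the ketene's end carbon and the group on the aldehyde's carbonyl carbon are varied, and have 7 to 9 non-hydrogen atoms in all. Energies are electronic energies at ωB97M-V/def2-TZVP//B3LYP-D3(BJ)/def2-SVP in the gas phase; a barrier counts from the separated molecules. On the card the middle eight tenths of the barriers run from 11.7 kcal/mol to 23.1 kcal/mol, around a median of 18.2 kcal/mol. The card's test on itself: each member is left out in turn and given the median of the others; the mean absolute error is 3.0 kcal/mol, and 50% of the estimates lie within two kcal/mol. Made without this reaction, the estimate is 18.3 kcal/mol. Computed for this reaction itself, the barrier is 11.7 kcal/mol. That lies at the lower edge of the span of the card's middle eight tenths. At 6.6 kcal/mol too high, the estimate's miss is larger than the card's mean error of 3.0 kcal/mol. At the saddle point, for C2-C7 eight of ten of the card's reactions have 2.32 Å to 2.46 Å, the card estimates 2.39 Å, and the calculation gives 2.48 Å; for C1-O6 eight of ten of the card's reactions have 1.59 Å to 1.80 Å, the card estimates 1.73 Å, and the calculation gives 1.75 Å. As judged by how far its bonds have changed, the saddle point is early.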